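`CC(=O)OCC[C:2](=[O:5])[CH2:4][SiH3:9]>>CC(=O)OCC[C:2]([O:5][SiH3:9])=[CH2:4]`

`COC(=O)CC[C:2](=[O:5])[CH2:4][SiH3:9]>>COC(=O)CC[C:2]([O:5][SiH3:9])=[CH2:4]`

The pair shown is made of two reactions of a single class: from left to right as drawn, a 1,3-shift of a silyl group from carbon to oxygen each time.

The acetoxymethyl member and the (methoxycarbonyl)methyl member share four labelled atoms: the carbons C2 and C4, the oxygen O5 and the silicon Si9. The left-hand side of each is a single molecule, a ketone: C2 is the carbonyl carbon, double-bonded to O5, and C4 is a methylene carbon between C2 and the silyl group, whose silicon is Si9. The right-hand side of each is a single molecule too, a silyl enol ether: O5 carries the silyl group, and C4 is a terminal methylene end. The Si9-O5 bond is new on the right-hand side, and the Si9-C4 bond is lost. C2-O5 drops to a single bond, and C4-C2 rises to a double bond. The one group that differs sits further off, in the same place on both sides: C2 carries an unlabelled methylene carbon, and that carbon bears the group. In the acetoxymethyl member, the group's methylene carbon is bound to the single-bonded oxygen of an ester. In the (methoxycarbonyl)methyl member, the group's methylene carbon is bound to the carbonyl carbon of an ester.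

Reaction energies are ranked with their signs, the more negative being the lower, and not ranked at 1.0 kcal/mol or less apart; right-hand side less left-hand side, taken between the reactant and the product, each at its lowest located minimum: that is either member's reaction energy; reactants and products keep the structures optimised at B3LYP-D3(BJ)/def2-SVP, where their harmonic frequencies are computed as well; the level B3LYP-D3(BJ)/def2-SVP and the gas phase are common to the four reaction energies; zero-point correction means adding, for each molecule, the energy that its harmonic vibrations keep at absolute zero. In electronic energy the reaction energy of the acetoxymethyl member is -6.4 kcal/mol and that of the (methoxycarbonyl)methyl member -3.9 kcal/mol: the acetoxymethyl member is lower in reaction energy by 2.5 kcal/mol. In the zero-point-corrected energy the acetoxymethyl member shows a reaction energy of -5.9 kcal/mol, the (methoxycarbonyl)methyl member one of -3.1 kcal/mol: a difference of 2.8 kcal/mol, and the acetoxymethyl member lies lower. Subtracting the acetoxymethyl member's reaction energy from the (methoxycarbonyl)methyl member's gives the energy of a formal exchange: the (methoxycarbonyl)methyl member's reaction forwards, the acetoxymethyl member's backwards. On going from electronic energy to the zero-point-corrected energy the reaction energy of the acetoxymethyl member shifts by +0.5 kcal/mol, the one of the (methoxycarbonyl)methyl member by +0.8 kcal/mol; the difference reads +2.5 kcal/mol in electronic energy and +2.8 kcal/mol in the zero-point-corrected energy and so changes by 0.3 kcal/mol. For this class the count runs over 196 pairs, which draw on 185 reactions: 0.2 kcal/mol is the median size of a difference's change, 0.2 kcal/mol that of a reaction energy's shift; in eight pairs out of ten the change is 0.4 kcal/mol or less; ranking is possible in electronic energy for 145 pairs: in the zero-point-corrected energy the ranking comes out the same in 143, opposite in none, too close to call in 2; this pair was itself counted. Looking ahead to the next pair of this class, the difference in electronic energy serves as the estimate in the zero-point-corrected energy, to within 0.4 kcal/mol eight times out of ten; of the 145 ranked pairs the ranking survives in 143; single reaction energies are shifted no more than differences in this class: 0.2 kcal/mol against 0.2 kcal/mol in the median; whether the harmonic treatment is right in itself, these counts do not say. This pair: a change of 0.3 kcal/mol in the difference, within the 0.4 kcal/mol that covers eight pairs in ten; in electronic energy as in the zero-point-corrected energy, the lower reaction energy belongs to the acetoxymethyl member.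

How often such an estimate holds was counted on some computed cases of the class; for further cases it may hold less often.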